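A: What sits on the reacting atoms can be read off the drawing: `O=C(/C=C/[C@H]1OCCC[C@H]1[OH:9])OCc1ccccc1.c1[n+:8]([C:2](=O)C)ccc(c1)N(C)C.O=C([O-:5])C>>[O:9]([C:2](C)=O)[C@H]1[C@@H](/C=C/C(OCc2ccccc2)=O)OCCC1.[OH:5]C(=O)C.c1c(N(C)C)cc[n:8]c1`. H9 sits on O9, the hydroxyl oxygen of the substrate. O9 stands on a ring carbon, and the neighbouring ring carbon bears the ring oxygen and the side chain with the alkene and the benzyl ester. C2 carries a methyl group and a doubly bonded oxygen. N8 is the ring nitrogen of the acetyl dimethylaminopyridinium and bears the formal positive charge, with the dimethylamino group on the ring carbon opposite. O5 is an oxygen of the acetate and bears the formal negative charge.

B: Which bonds change?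

A: O9-C2 forms and C2-N8 breaks, while O9-H9 breaks and H9-O5 forms. In the products O9 carries the acetyl group, O5 carries the former H9 and N8 is a neutral ring nitrogen. The drawing shows an acyl transfer from an acyl pyridinium ion to an alcohol, with a carboxylate taking the proton.

B: What would one expect from the structures for the barrier?

A: The forecaster was given the structures, the bonds that change, the method and the questions, and no number. The forecaster pictured the reactants as a tightly bound ion pair in the gas phase. It reasoned that this binding would lower their energy and that the barrier would pay for part of the charge reorganisation. The forecaster thought that the acyl pyridinium ion should be a very activated acyl donor. It reasoned, mistakenly, that the dimethylamino group would make the pyridine a good leaving group; this donor in fact makes the pyridine more basic and a poorer leaving group. The forecaster also thought that the ring oxygen and the side chain should slightly reduce the nucleophilicity of O9.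

B: And where should the proton sit?

A: The forecaster reasoned that a bare carboxylate would be a strong base in the gas phase. It argued that the hydroxyl proton should grow more acidic as O9 bonds to the electrophilic carbon. The forecaster expected H9 to sit closer to O5 than to O9, with O9-H9 stretched.

B: Which lengths does the saddle point show?

A: The optimised structure shows lengths of 2.01 Å for O9-C2 and 1.21 Å for H9-O5 and 1.52 Å for C2-N8 and 1.21 Å for O9-H9 in the transition state. Beside that, the reactants have C2-N8 measuring 1.47 Å at the start of the path and an O9-H9 distance of 1.00 Å at the reactant end of the path. The products have O9-C2 at 1.37 Å in the path's last minimum and an H9-O5 distance of 0.98 Å at the end of the path.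

B: Take H9-O5.

A: The blind forecast of 1.12 Å for H9-O5 in the transition state ended up 0.09 Å too short.

B: And O9-H9?

A: The forecast of 1.32 Å for O9-H9 ended up 0.11 Å too long.

B: What about the bonding in that structure?

A: The bond orders are Wiberg's, taken from GFN2-xTB. The new bonds carry a bond order of 0.28 for O9-C2 at the saddle and a bond order of 0.43 for H9-O5. The old bonds carry a bond order of 0.85 for C2-N8 and a bond order of 0.40 for O9-H9.

B: How high is the climb?

A: The coordinates and energies were obtained with OrbMol v2, which is a neural network potential. The potential was built to copy ωB97M-V with def2-TZVPD. Electronic energies were corrected by a small network taught on related steps at the potential's target DFT level. Values are gas-phase electronic energy, counted from the minimum at the start of the path; at the reactant end the molecules lie together as a single complex. This step has a 4.1 kcal/mol barrier. The blind forecast of 11.0 kcal/mol for the barrier ended up 6.9 kcal/mol too high. Just one starting arrangement and conformer of the partners was followed.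

B: And the energy of the whole step?

A: The calculation shows a -15.0 kcal/mol reaction energy between the two end minima, the products staying together as one complex. Electronic energies contain no zero-point energy, and a hydrogen moves in this step. At the end of this path the pyridine has left the carbon; a shallow tetrahedral adduct on the way is not ruled out at the reference level.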